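`CC(C)CS(=O)(=O)[N:6]=[S@@:7](C)[CH2:4][CH3:9]`

Sulfur S7 carries a methyl group, an ethyl group whose carbons are C4 and C9, and a double bond to N6, and N6 in turn carries a sulfonyl group with an isobutyl chain: `CC(C)CS(=O)(=O)[N:6]=[S@@:7](C)[CH2:4][CH3:9]>>[CH2:9]=[CH2:4].CC(C)CS(=O)(=O)[NH:6][S:7]C`. As drawn, from left to right, this step is a syn elimination of a sulfilimine over five centres, the nitrogen taking the beta hydrogen, giving an alkene and a sulfenamide.

Notes to self on the left side: a single molecule, the sulfilimine `[CH3:9][CH2:4][S@:7](C)=[N:6]S(=O)(=O)CC(C)C`, with S7 drawn as a stereocentre. Reading along it, H9 sits on C9, C9 on C4, C4 on S7 and S7 on N6. C4 carries two hydrogens beside its bonds to S7 and C9; C9 is the methyl end of the ethyl group, with H9 and two further hydrogens. N6 has no hydrogen as drawn, and its partners are S7 and the sulfonyl sulfur. The right side has two molecules. One is ethene, `[CH2:9]=[CH2:4]`, made of C4 and C9 with their four remaining hydrogens. The other is the sulfenamide `C[S:7][NH:6]S(=O)(=O)CC(C)C`, in which N6 bears the former H9, S7 and the sulfonyl sulfur, and S7 bears N6 and its methyl group. H9 passes from C9 to N6: H9-N6 forms and H9-C9 breaks. C4-S7 breaks, and C9-C4 rises to a double bond. The nitrogen-sulfur link, double in the sulfilimine, is drawn single in the sulfenamide.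

By reaction energy is meant the difference between the separate, relaxed molecules of the two sides; the comparison is of electronic energies in the gas phase; the geometries come from B3LYP-D3(BJ)/def2-SVP and stay the same at both levels. For this step the calculation gives a reaction energy of -6.0 kcal/mol at B3LYP/def2-SVP and of -0.2 kcal/mol at B3LYP-D3(BJ)/def2-SVP, a shift of +5.8 kcal/mol. Over 39 counted steps of this class, shifts run from +5.8 kcal/mol to +9.8 kcal/mol in eight cases of ten, with a median of +6.6 kcal/mol; this step, one of those counted, lies at the lower end of that span. With a further step of this class in hand, add 6.6 kcal/mol to the value at B3LYP/def2-SVP, and the result estimates that step's reaction energy at B3LYP-D3(BJ)/def2-SVP, allowing 3.2 kcal/mol, as far as that span reaches from the median; it is the shift's spread that the margin measures: how near either level comes to the true value is another matter. For this step the rule yields -6.0 kcal/mol plus 6.6 kcal/mol, that is 0.6 kcal/mol; at B3LYP-D3(BJ)/def2-SVP the calculation gives -0.2 kcal/mol, 0.8 kcal/mol away, inside the margin. With the geometries unchanged, a better level, ωB97M-V/def2-TZVP, gives this step a reaction energy of +5.0 kcal/mol. In electronic energy the step is therefore uphill, not downhill.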